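The bonds come first, straight off the drawing: `[Pd+:1]<-1<-2(<-[CH2:4]=[CH:5]2C(=O)OC)(<-[P:6](C)(CC[P:2]1(C)C)C)[c:3]1cc(CC[C@@H](/C=C\CCc2ccc(O)cc2)O)ccc1OC>>[Pd+:1]<-1<-2(<-[P:2](CC[P:6]2(C)C)(C)C)[C@@H:5]([CH2:4][c:3]21cc(CC[C@@H](/C=C\CCc1ccc(cc1)O)O)ccc2OC)C(=O)OC`. As drawn, C3-C4 forms, Pd1-C4 breaks, Pd1-C3 loosens, Pd1-C5 goes from a dative to a single bond and C4-C5 drops from a double to a single bond. The change drawn is an insertion of an alkene into a bond between cationic palladium and an aryl carbon. Now for what sits on the metal. In the starting complex Pd1 carries bis(dimethylphosphino)ethane. Pd1 also carries the aryl carbon C3 and, side-on, the alkene C4-C5, which bears a methyl ester on C5. The aryl ring has a methoxy group on the carbon beside C3, plus a side chain holding a secondary alcohol, another alkene and, at its end, a phenol. A note on the method before going on. Energies and geometries were obtained with a neural network potential, OrbMol v2. Some bookkeeping on the forms comes next. The complex is a cation with one charge, computed without a counterion. At the start C3 stands across Pd1 from P6, at the end C5 from P2; forms with the ligands rearranged were not examined. At the start the alkene already lies in the plane of the other ligands, and the cost of turning it from an upright form is not counted. At the end C3 still fills a site on Pd1, and the drawing gives this looser hold as an arrow.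

The forecaster saw the structures, the type of step, the method and a remark on the start, but no number. The forecaster took the chelate, with its methyl groups on phosphorus and its tight bite, to be a small and strongly donating ligand, and it ruled out crowding as the controlling factor. It reasoned that the strong donor P6, opposite C3, kept the Pd1-C3 bond fairly weak and ready to migrate. The electron-poor acrylate seemed to sit only moderately well on the cationic metal, which left the starting complex less stabilised than an ordinary olefin complex and helped the insertion. It reasoned that C3 attacked C4, the more electrophilic and less hindered end, which put palladium on C5 beside the ester, a good place for the metal-carbon bond. The forecaster judged the methoxy group cheap in crowding and useful as a donor into the ring, and it reasoned that the ring could tilt out of the coordination plane to lend its pi system to a bridged saddle. From all this it expected a moderate barrier, usual for cationic aryl insertion, and an early-to-middling saddle in which Pd1-C3 stretched only a little, as the ipso carbon stayed attached while bridging. It judged the product clearly exothermic, trading a pi bond and a weak olefin donation for a sigma bond while keeping an arene contact at the open site.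

Now the calculation. How far along is the new bond? In the starting form C3-C4 is 2.63 Å, at the top of the barrier 2.06 Å, in the final form 1.53 Å. The guess for C3-C4 at the saddle point, 2.02 Å, ended up 0.04 Å too short. How much does the aryl carbon let go of the metal? Pd1-C3 goes from 2.07 Å in the starting form to 2.12 Å at the top of the barrier. The guess for Pd1-C3 in the transition state, 2.10 Å, came out 0.02 Å too short. What happens at the alkene? In the starting form Pd1-C4 is 2.34 Å, at the top of the barrier 2.34 Å, in the final form 2.71 Å. C5-C4 stands at 1.42 Å at the top of the barrier, against 1.36 Å in the starting form and 1.52 Å in the final form. Pd1-C5 is 2.15 Å at the top of the barrier and 2.08 Å in the final form. And the phosphorus atoms? In the starting form Pd1-P6 is 2.37 Å, at the top of the barrier 2.30 Å, in the final form 2.25 Å. In the starting form Pd1-P2 is 2.26 Å, at the top of the barrier 2.29 Å, in the final form 2.35 Å. The angle P6-Pd1-P2 is 85° at all three points.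

What does the climb cost? OrbMol v2 approximates ωB97M-V/def2-TZVPD; a small network taught at this level on similar steps corrected the electronic energies. The electronic energies hold no zero-point energy. Barriers are counted from the starting minimum, in gas-phase electronic energy, except where stated. The step has a barrier that comes to 5.6 kcal/mol in electronic energy. One initial conformer stands behind the barrier. The guess of 14.0 kcal/mol for the barrier in electronic energy came out 8.4 kcal/mol too high. The same saddle sits at 22.8 kcal/mol in electronic energy for the reverse step. The second minimum sits 17.2 kcal/mol below the first in electronic energy. The guess for end minus start in electronic energy, -17.0 kcal/mol, came out 0.2 kcal/mol too high. The thermal terms come from the potential without the correction. The free-energy profile gives 6.3 kcal/mol as the free energy of activation at 298 K and one atmosphere (low modes after Grimme). In free energy at 298 K the end lies at -14.4 kcal/mol against the start.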